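`C[c:6]1[cH:5][c:1](N)[nH][cH:7]1`

Which bonds have to be made and broken among C1, C5, C6 and C7? Read them off the reaction as drawn: `C[c:6]1[cH:5][c:1](N)[nH][cH:7]1>>C[C:6]1=[CH:5][C@:1]2(N)N[C@H:7]12`. This step is classed by the bonds that change in it: a carbon-carbon bond forms, an aromatic carbon-carbon bond becomes a double bond, two aromatic carbon-carbon bonds become single bonds and two aromatic carbon-nitrogen bonds become single bonds; the other members are steps that start from one molecule, taken from two public data sets and computed anew, that share this pattern. The class takes in which changing bonds share an atom and leaves out all else in a structure; in size the members go up to 9 non-hydrogen atoms.

What is the molecule on the left? It is a pyrrole: a five-membered aromatic ring of four carbons and one nitrogen, and that nitrogen bears a hydrogen. Go round the ring from the nitrogen and you meet C1, which carries an amino group, then C5, which bears a hydrogen, then C6, which carries a methyl group, then C7, which bears a hydrogen and is bonded to the nitrogen. Now look at C1 and C7: you see two carbons that flank the nitrogen, with no bond between them.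

What has to form? One new bond, C7-C1, across the ring. What happens to the carbon-carbon bonds of the ring? C6-C5 rises to a double bond, while C6-C7 drops to a single bond and C1-C5 drops to a single bond. What do you have on the right? You have two rings that share the new bond: a three-membered ring of C1, C7 and the nitrogen, and a four-membered ring of C1, C5, C6 and C7. C1 now bears the amino group, the nitrogen, C5 and C7, all by single bonds, and C7 bears its hydrogen, the nitrogen, C6 and C1.

In this class one molecule passes through the saddle point; its barriers here are measured from the minimum at the reactant end of the path, at B3LYP-D3(BJ)/def2-SVP, on that level's own geometries and harmonic frequencies, the gas ideal at 1 atm, 298.15 K. From electronic to Gibbs free energy a barrier adds three changes: zero-point energy, thermal enthalpy, and entropy times minus the temperature. This step's barrier goes from 88.9 kcal/mol in electronic energy to 86.2 kcal/mol in free energy: by -2.7 kcal/mol. -1.8 kcal/mol is the median correction over 58 of the class's steps, and -2.8 kcal/mol to -0.9 kcal/mol holds four in five of them; the step told here lies inside that range. Taking 1.8 kcal/mol off the electronic barrier of each of these steps gave the one in free energy to within 1.0 kcal/mol in at least four cases in five: the margin to keep. Here: 87.1 kcal/mol with the median correction, 86.2 kcal/mol by the calculation: 0.9 kcal/mol apart, inside the margin.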